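Note to self: one diene, two aldehydes. In `O=[N+]([O-])/[CH:3]=[CH:2]/[CH:6]=[CH2:4]` the nitro group sits on C3, and C4 at the other end is a bare methylene. In `c1coc(C[CH:8]=[O:5])c1` the reacting pair is C8 and O5, and a methylene on C8 carries the 2-furyl ring. The aldehyde of the other member, `CN(C)C(=O)C[CH:8]=[O:5]`, has the same reacting end and the same methylene, with a dimethylcarbamoyl group in place of the ring. The whole step as drawn for the 2-furyl member: `O=[N+]([O-])/[CH:3]=[CH:2]/[CH:6]=[CH2:4].c1coc(C[CH:8]=[O:5])c1>>O=[N+]([O-])[C@H:3]1[CH:2]=[CH:6][CH2:4][O:5][C@@H:8]1Cc1ccco1`. C3-C8 forms and C4-O5 forms, so a six-membered ring closes with O5 in it, and C2-C6 rises to a double bond in that ring, while C2-C3, C4-C6 and C8-O5 drop from double to single bonds. The varied group touches neither C8 nor O5: it stands on the methylene attached to C8.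

The forecaster pictured O5 attacking C4 and C3 closing onto C8, with positive character building on C8. A furylmethyl chain should release electrons mildly and help that positive character. The forecaster thought the furan ring might also make a soft attractive contact with the diene. The forecaster argued that the carbonyl in the other chain would withdraw electrons inductively, and that this would weaken the lone pair on O5 and work against the charge on C8. The forecaster concluded that the furyl aldehyde would have the lower barrier, and it guessed a definite gap in its favour.

The level is ωB97M-V/def2-TZVP//B3LYP-D3(BJ)/def2-SVP in the gas phase, the energies are given in electronic energy and a barrier is counted from the separated molecules, unless something else is named. On the direction, the blind forecast that the 2-furyl member would have the lower barrier does not hold: the barrier in electronic energy above the separated molecules at ωB97M-V/def2-TZVP//B3LYP-D3(BJ)/def2-SVP in the gas phase for the dimethylcarbamoyl member, 20.5 kcal/mol, is lower than that for the 2-furyl member, 21.6 kcal/mol. The blind forecast of 1.5 kcal/mol for the gap by which the 2-furyl member would lie below the other, both barriers taken in electronic energy above the separated molecules at ωB97M-V/def2-TZVP//B3LYP-D3(BJ)/def2-SVP in the gas phase, came out 2.6 kcal/mol too large. Put as a plain gap between the two members, the barrier in electronic energy above the separated molecules at ωB97M-V/def2-TZVP//B3LYP-D3(BJ)/def2-SVP in the gas phase of the 2-furyl member lies 1.1 kcal/mol above that of the dimethylcarbamoyl member.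

Now the transition states. The exo transition state of each member has the reacting atoms in a ring of six atoms. Charges are IAO charges and bond orders are Wiberg bond orders in the IAO basis, at B3LYP-D3(BJ)/def2-SVP. The varied group hangs on the carbon next to C8. The bond to ask about next is C3-C8, then C4-O5. C3-C8 and C4-O5 are about equally far along at the transition state of the dimethylcarbamoyl member, and at the transition state of the 2-furyl member, C4-O5 and C3-C8 are about equally far along. As for the place on the path, the transition state is central in both members. Across the pair, the two members are about the same in the share of its change in bond order that C3-C8 has made, the share of its change in bond order that C4-O5 has made, the charge on C3, the charge on C4 and the charge on C8, all at the transition state. The reacting atom that remains is O5: the charge on O5 at the transition state of the dimethylcarbamoyl member, -0.43 e, is more negative than that at the transition state of the 2-furyl member, -0.40 e.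

Then the end of the step: the reaction energy in electronic energy between the separate, relaxed molecules of the two sides at ωB97M-V/def2-TZVP//B3LYP-D3(BJ)/def2-SVP in the gas phase for the dimethylcarbamoyl member, -28.8 kcal/mol, and that for the 2-furyl member, -28.3 kcal/mol, are about the same. The geometry level comes last: the barrier in electronic energy above the separated molecules at B3LYP-D3(BJ)/def2-SVP in the gas phase for the 2-furyl member, 15.2 kcal/mol, is higher than that for the dimethylcarbamoyl member, 13.1 kcal/mol.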